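`CC(=O)[N-:6][N+:9](C)=[CH2:5].CC(C)[C:3]#[CH:8]>>CC(=O)[N:6]1[N:9](C)[CH2:5][C:3](C(C)C)=[CH:8]1`

`CC(=O)[N-:6][N+:9](C)=[CH2:5].c1cncc([C:3]#[CH:8])c1>>CC(=O)[N:6]1[N:9](C)[CH2:5][C:3](c2cccnc2)=[CH:8]1`

Each of the two reactions drawn here, read from left to right, is a 1,3-dipolar cycloaddition of an azomethine imine to an alkyne.

The isopropyl member and the 3-pyridyl member differ in one group, the one on C3 of the alkyne. In the isopropyl member, that group has three carbons and is joined to C3 through the central one. In the 3-pyridyl member, it is a six-membered ring of five carbons and one nitrogen, joined to C3 through a ring carbon, with one further ring carbon between that carbon and the ring nitrogen. Each alkyne is terminal: C3 carries the group, C8 carries a hydrogen, and a triple bond joins the two. The other partner is identical in both members, an azomethine imine. Its N6 carries an acetyl group and the formal negative charge. N9 carries a methyl group and the formal positive charge, is bonded to N6, and is double-bonded to the methylene carbon C5. Two bonds form in both members: C5-C3 and N6-C8. No bond breaks as drawn. C5-N9 drops to a single bond, and C3-C8 drops to a double bond. The group that differs thus sits directly on an atom that gains a bond. Each product is a neutral five-membered ring of N6, N9, C5, C3 and C8, with its one ring double bond between C3 and C8.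

Two barriers that lie 1.0 kcal/mol or less apart count as too close to call; the numbers compared are barriers at B3LYP-D3(BJ)/def2-SVP in the gas phase; both kinds of energy are computed on one set of geometries, optimised at B3LYP-D3(BJ)/def2-SVP, with the harmonic frequencies from there; a barrier means, for both members, the height above the separated molecules; a free energy here means 298.15 K and an ideal gas at 1 atm for every molecule; from two separated molecules a barrier in free energy also counts the free motion that is lost when the two move as one at the saddle point, which the electronic energy leaves out.

In electronic energy the calculation gives 8.7 kcal/mol for the isopropyl member and 7.7 kcal/mol for the 3-pyridyl member; at 1.0 kcal/mol apart the two are too close to call.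

The isopropyl member's barrier stands at 22.5 kcal/mol and the 3-pyridyl member's at 20.8 kcal/mol in free energy; the gap is 1.7 kcal/mol, and the lower barrier is the 3-pyridyl member's.

Between electronic energy and free energy the two barriers move by +13.8 kcal/mol (the isopropyl member) and +13.1 kcal/mol (the 3-pyridyl member); the gap, the 3-pyridyl member's barrier less the isopropyl member's, goes from -1.0 kcal/mol to -1.7 kcal/mol: a move of 0.7 kcal/mol.

For the 147 pairs counted in this class, which 168 reactions make up, a barrier's move has a median size of 13.7 kcal/mol, a gap's move one of 0.6 kcal/mol, and eight of ten gaps move by no more than 1.0 kcal/mol; of the 103 pairs whose gap is called in electronic energy, the order in free energy is the same in 92, the reverse in none and too close to call in 11; this pair is among those counted.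

Where a further pair of the class comes in, the gap in electronic energy stands for the gap in free energy, give or take 1.0 kcal/mol in eight cases of ten; the barriers themselves move at least twice as far: 13.7 kcal/mol in the median against 0.6 kcal/mol; what is counted is what the change of the kind of energy does to a pair's gap, not the error of the harmonic treatment.

With 0.7 kcal/mol, the move of this pair's gap lies within the allowance of 1.0 kcal/mol; in electronic energy the two are too close to call; in free energy the 3-pyridyl member has the lower barrier.

How often such an estimate holds was counted on some computed cases of the class; for further cases it may hold less often.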